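Take the bonds that have to be made in `[N-:9]=[N+:8]=[O:2].COc1cccc([C:3]#[CH:6])c1>>COc1cccc(-[c:3]2[n:9][n:8][o:2][cH:6]2)c1`: O2-C6 and N9-C3 are the two that form, and as drawn none has to be broken. Look at the ends of the three-atom chain. O2 takes C6, the alkyne carbon that carries the hydrogen, and N9 takes C3, the alkyne carbon that carries the ring with the methoxy group. Walk round the product and you meet the same atoms in one ring: C3, N9, N8, O2, C6.

As drawn, from left to right, this step is a 1,3-dipolar cycloaddition of nitrous oxide to an alkyne.

Where does the geometry come from? The saddle point and the minima on both sides were optimised at B3LYP-D3(BJ)/def2-SVP, and at the saddle point the reacting atoms form a ring of five atoms. Every other level you meet today is a single point on those geometries. So what is open? How high is the barrier at the geometry's own level, what reaction energy stands beside it, and how far do these numbers differ from one level to the next?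

One convention comes ahead of any number. Unless the sentence names something else, read every energy as electronic energy at B3LYP-D3(BJ)/def2-SVP in the gas phase and every barrier as measured from the separated molecules.

How high, then? The calculation gives a barrier that comes to 24.7 kcal/mol above the separated molecules, in electronic energy at B3LYP-D3(BJ)/def2-SVP in the gas phase. Beside it stands a -45.2 kcal/mol reaction energy between the separate, relaxed molecules of the two sides, in electronic energy at B3LYP-D3(BJ)/def2-SVP in the gas phase.

Now keep the geometries and turn to B3LYP/def2-SVP. What do you get there? You get a barrier that comes to 29.1 kcal/mol above the separated molecules, in electronic energy at B3LYP/def2-SVP//B3LYP-D3(BJ)/def2-SVP in the gas phase. The other end of the step comes with a -40.9 kcal/mol reaction energy between the separate, relaxed molecules of the two sides, in electronic energy at B3LYP/def2-SVP//B3LYP-D3(BJ)/def2-SVP in the gas phase. From B3LYP-D3(BJ)/def2-SVP to B3LYP/def2-SVP//B3LYP-D3(BJ)/def2-SVP the barrier, counted from the separated molecules, rises by 4.4 kcal/mol; both barriers are in electronic energy in the gas phase.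

Next, change the basis set and take B3LYP-D3(BJ)/6-31G(d). Here you find a barrier that comes to 22.7 kcal/mol above the separated molecules, in electronic energy at B3LYP-D3(BJ)/6-31G(d)//B3LYP-D3(BJ)/def2-SVP in the gas phase. For the two sides of the step you read a -49.4 kcal/mol reaction energy between the separate, relaxed molecules of the two sides, in electronic energy at B3LYP-D3(BJ)/6-31G(d)//B3LYP-D3(BJ)/def2-SVP in the gas phase. From B3LYP-D3(BJ)/def2-SVP to B3LYP-D3(BJ)/6-31G(d)//B3LYP-D3(BJ)/def2-SVP the barrier, counted from the separated molecules, falls by 2.0 kcal/mol; both barriers are in electronic energy in the gas phase.

Two levels remain, M06-2X/def2-TZVP and ωB97M-V/def2-TZVP, and they share one basis set. Take them one functional after the other. What does the step cost in the former? The single points yield a barrier that comes to 33.2 kcal/mol above the separated molecules, in electronic energy at M06-2X/def2-TZVP//B3LYP-D3(BJ)/def2-SVP in the gas phase, and with it comes a -42.5 kcal/mol reaction energy between the separate, relaxed molecules of the two sides, in electronic energy at M06-2X/def2-TZVP//B3LYP-D3(BJ)/def2-SVP in the gas phase. From B3LYP-D3(BJ)/def2-SVP to M06-2X/def2-TZVP//B3LYP-D3(BJ)/def2-SVP the barrier, counted from the separated molecules, rises by 8.5 kcal/mol; both barriers are in electronic energy in the gas phase.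

And the remaining one? There you have a barrier that comes to 30.0 kcal/mol above the separated molecules, in electronic energy at ωB97M-V/def2-TZVP//B3LYP-D3(BJ)/def2-SVP in the gas phase. Its partner number is a -45.5 kcal/mol reaction energy between the separate, relaxed molecules of the two sides, in electronic energy at ωB97M-V/def2-TZVP//B3LYP-D3(BJ)/def2-SVP in the gas phase. From B3LYP-D3(BJ)/def2-SVP to ωB97M-V/def2-TZVP//B3LYP-D3(BJ)/def2-SVP the barrier, counted from the separated molecules, rises by 5.3 kcal/mol; both barriers are in electronic energy in the gas phase.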